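`O=C(O)[C@H](c1c(C)n2c(nc(C)n2)[c:3]([c:1]1[N:9]1[CH2:7][CH2:5][C:4]([CH3:10])([CH2:8][CH2:2]1)[CH3:6])C)OC(C)(C)C`

A methyl group on C3 and, on the ring carbon at the other side of C1, a side chain holding a tert-butoxy group and a carboxylic acid: those are the neighbours to look at first when you ask what the piperidine on C1 does. `O=C(O)[C@H](c1c(C)n2c(nc(C)n2)[c:3]([c:1]1[N:9]1[CH2:7][CH2:5][C:4]([CH3:10])([CH2:8][CH2:2]1)[CH3:6])C)OC(C)(C)C` The core is a triazole fused to a pyridine ring, and N9 hangs from its C1. The moving ring runs N9-C2, C2-C8, C8-C4, C4-C5, C5-C7 and back to N9, and C4 carries the methyl groups C6 and C10. What happens here is a piperidine ring moving out of its chair. That is the plain answer to your question, and the rest is detail. The source of the structures and energies is a neural network potential named OrbMol v2. The drawing still leaves things open. Which methyl group on C4 stands axial, and does the path begin from the chair of lower energy? C6 on C4 is axial and C10 on C4 is equatorial in the starting chair, and the path starts from this chair, which need not be the lower one. What does the ring turn into, and does N9 stay flat as the ring folds? A chair stands at the start and a boat-like form at the end. The ring's puckering amplitude moves from 0.53 Å through 0.57 Å in the transition structure to 0.74 Å. The sum of the three bond angles at N9 moves from about 360° through 354° at the saddle point to about 345°. The potential was trained to match ωB97M-V in def2-TZVPD. Does the bond from N9 to the core stay still? C1-N9 turns as well on the way, and at the saddle point the twist about C1-N9 (zero when flat) comes to about 75°. What, then, does the step cost? Gas-phase electronic energy is meant, measured from the starting form, unless noted. The step takes a 4.4 kcal/mol barrier in electronic energy, alongside a free energy barrier of 4.2 kcal/mol at 298 K (Grimme's treatment of low modes). The barrier is that of a single starting conformer. The end lies 1.2 kcal/mol above the start in electronic energy, and the free energy of the step at 298 K comes to 1.2 kcal/mol. The boat-like form faces a barrier of 3.2 kcal/mol in electronic energy for the way back. The step stops short of the other chair, which was not computed.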